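Notes to self on this one. The forecaster could see the structures, the bonds that change, the level and the medium, and it could see no number from the calculation.

The step as drawn: `Cc1nc(ccc1)NCc1cc[c:1]([O-:3])c2ncccc12.c1cc(ccc1[CH2:9][Br:5])F>>c1c2c(ncc1)[c:1](ccc2CNc1cccc(n1)C)[O:3][CH2:9]c1ccc(cc1)F.[Br-:5]`.

The drawing shows a substitution of halide by an aryloxide.

Reading the drawing: O3 carries the formal negative charge and sits on C1 of a fused ring system that holds a ring nitrogen. A methylene group on that system leads through an amine nitrogen to a methylpyridine ring. In the other partner, C9 is a methylene carbon bearing Br5, on a benzene ring with a fluorine para to it. O3-C9 forms and C9-Br5 breaks, and bromide appears among the products.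

The forecaster pictured a direct backside displacement at C9 in a single event. It reasoned that a delocalised aryloxide would be softer and less reactive than a localised alkoxide. The forecaster judged the electrophile favourable. It argued that the neighbouring ring should help at the transition state and that bromide should be a good leaving group. The forecaster expected a strongly exothermic step. It also reasoned that binding between the two partners would stabilise the reactants and that charge would be more dispersed at the transition state. The forecaster weighed these points and concluded with one figure for the barrier.

For the lengths, the forecaster reasoned that the exothermic step should put the transition state early to central, and that a benzylic system should tend to be loose. It expected C9-Br5 to be stretched beyond its reactant length and O3-C9 to stay long, well above its final length.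

Now the computed side.

OrbMol v2 (a neural network potential) supplied both energies and geometries.

Numbers mean gas-phase free energy (low modes after Grimme, 1 atm and 298 K), counted from the complex of both partners, unless said otherwise.

For this displacement the computation shows a 14.4 kcal/mol barrier. The barrier comes from a single starting conformer.

The blind guess of 10.5 kcal/mol for the barrier ended up 3.9 kcal/mol too low.

Next, the geometry around C9, where the saddle point has O3-C9-Br5 at 164° at the saddle.

Wiberg bond orders and charges were computed with GFN2-xTB.

The same picture carries an O3-C9 bond order of 0.28 at the saddle point, a C9-Br5 bond order of 0.46 and a C1-O3 bond order of 1.35.

As for where the electrons sit, the substrate has given up charge at the saddle point, and the fluorobenzyl bromide has taken up charge at the transition state.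

On the forming side, the optimised structures have an O3-C9 separation of 1.43 Å at the end of the path and an O3-C9 distance of 2.07 Å at the transition state.

The forecast of 2.05 Å for O3-C9 came out 0.02 Å too short.

The breaking side shows C9-Br5 of length 1.99 Å at the reactant end of the path and a C9-Br5 distance of 2.50 Å at the transition state.

The guess of 2.35 Å for C9-Br5 came out 0.15 Å too short. The potential stands in for ωB97M-V/def2-TZVPD.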